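Question: how does the five-membered ring of `CN1CC(O)=C(O)C1=O` contract to the three-membered ring of `CN1CC1(O)C(O)=C=O`, and what does the passage cost?

Begin at the reactant end of the path, with every bond still as drawn. The labelled structure is `C[N:5]1C[C:8](O)=[C:7](O)[C:6]1=[O:2]`. The nitrogen N5 carries a methyl group and belongs to a ring of five atoms. On one side it is bonded to the carbonyl carbon C6, which holds O2. On the other side it is bonded to a methylene group, and that methylene group leads on to C8. C8 and C7 are joined by a double bond, and each of them bears a hydroxyl group. C7 is bonded to C6, which completes the ring.

The product is `C[N:5]1C[C:8]1(O)[C:7](O)=[C:6]=[O:2]`. Reading one drawing against the other gives the list of changes. N5-C8 forms, so N5, the methylene carbon and C8 now make a ring of three atoms. N5-C6 breaks, which opens the ring of five. C7-C8 drops to a single bond. C6-C7 rises to a double bond, so C7, C6 and O2 end up as a chain of two double bonds hanging from the small ring. The atoms N5, C6, C7 and C8 are the reacting atoms, and at the transition state they form a ring of four.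

Three questions are open. Do the new bond and the lost bond change one after the other, or as a pair? Where on the path does the transition state lie? How high is it?

Two conventions are needed to follow the path. On bonding, the bond orders are of Wiberg's kind, in the IAO basis and the charges are IAO charges. On energies, unless something else is named, an energy here is an electronic energy at B3LYP-D3(BJ)/def2-SVP in the gas phase, and a barrier is counted from the minimum at the reactant end of the path.

As for the sequence, along the path N5-C8 and N5-C6 change together.

Now walk along the path and watch the nitrogen, which stands between the carbon it is leaving and the carbon it is joining. What do the two distances from N5 look like at the top? The calculation gives this as the summit: 66% into the stretch of the path in which the bonds change, the electronic energy at B3LYP-D3(BJ)/def2-SVP in the gas phase stands at 81.5 kcal/mol above the minimum at the reactant end of the path; N5-C8 is 1.76 Å long (bond order 0.56), N5-C6 is 1.73 Å long (0.57).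

The height of the passage is then settled: the calculation gives a barrier of 81.5 kcal/mol in electronic energy above the minimum at the reactant end of the path at B3LYP-D3(BJ)/def2-SVP in the gas phase. On the same geometries the calculation gives a barrier of 80.4 kcal/mol in electronic energy above the minimum at the reactant end of the path at ωB97M-V/def2-TZVP//B3LYP-D3(BJ)/def2-SVP in the gas phase.

What remains is the product end of the stretch. There the thing to look at is the small ring around N5 and the gap that has opened to the carbonyl carbon. According to the calculation, 99% into the stretch of the path in which the bonds change, the electronic energy at B3LYP-D3(BJ)/def2-SVP in the gas phase stands at 69.3 kcal/mol above the minimum at the reactant end of the path; N5-C8 is 1.46 Å long (bond order 0.90), N5-C6 is 2.37 Å long (0.10).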